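`C[N+:1](=[CH2:8])[CH2-:9].C[C:3]#[C:7]c1ccc(Br)cc1`

Two bonds have to be made, C8-C3 and C9-C7, and the reaction as drawn is `C[N+:1](=[CH2:8])[CH2-:9].C[C:3]#[C:7]c1ccc(Br)cc1>>C[N:1]1[CH2:8][C:3](C)=[C:7](c2ccc(Br)cc2)[CH2:9]1`. No bond is drawn as breaking outright, but a careful reader trusts nothing the drawing cannot show, so take it atom by atom. One partner, `C[N+:1](=[CH2:8])[CH2-:9]`, is a chain of C8, N1 and C9, with a methyl group on N1. The other, `C[C:3]#[C:7]c1ccc(Br)cc1`, holds C3 and C7 in a triple bond, between a methyl group and a bromophenyl ring. C8 must reach C3, the alkyne carbon that carries the methyl group. C9 must reach C7, the alkyne carbon that carries the bromophenyl ring. C8-N1 is double on the left and drops to a single bond on the right. C3-C7 is triple on the left and double on the right. N1 carries a formal positive charge on the left and C9 a formal negative one; on the right both are neutral. Counted on the right, the new ring holds five atoms, one nitrogen and four carbons, with one carbon-carbon double bond.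

As drawn, from left to right, this step is a 1,3-dipolar cycloaddition of an azomethine ylide to an alkyne.

Any figure needs its terms on the table. Unless something else is named, barriers are counted from the complex of the two partners and given in electronic energy, in the gas phase, at B3LYP-D3(BJ)/def2-SVP. The bond orders are of Wiberg's kind, in the IAO basis and the charges are IAO charges.

Where, then, does the transition state lie on the path? The transition state is reached at 27% of the stretch of the path in which the bonds change. What separates C8 from C3 at that point, and C9 from C7? Once 27% of the stretch of the path in which the bonds change lies behind, the electronic energy at B3LYP-D3(BJ)/def2-SVP in the gas phase has come to 4.4 kcal/mol above the complex of the two partners; C8-C3 measures 2.43 Å (bond order 0.22), C9-C7 measures 2.62 Å (0.15). How high does this saddle point stand? The calculation gives a barrier of 4.4 kcal/mol at B3LYP-D3(BJ)/def2-SVP in the gas phase, in electronic energy, above the complex of the two partners. Beside it stands a barrier of 5.7 kcal/mol at ωB97M-V/def2-TZVP//B3LYP-D3(BJ)/def2-SVP in the gas phase, in electronic energy, above the complex of the two partners. Is this transition state early or late, and by what measure? Early or late is judged here by the bond orders: on average the two forming bonds have come 18% of their way at the transition state (early under 40%, late over 60%), which makes it early; the place on the way, in per cent of the stretch, is a second measure. Along the path the bonds change in one stage.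

Distances at the saddle point are one thing; what do C8-C3 and C9-C7 measure once the atoms of the new ring have gone much further along? Once 99% of the stretch of the path in which the bonds change lies behind, the electronic energy at B3LYP-D3(BJ)/def2-SVP in the gas phase has come to 57.2 kcal/mol below the complex of the two partners; C8-C3 measures 1.55 Å (bond order 0.97), C9-C7 measures 1.58 Å (0.94). The path goes on beyond the point at 99% of that stretch: the energy there is still 18.6 kcal/mol above the minimum at the product end of the path. The step as a whole has a reaction energy of -75.8 kcal/mol at B3LYP-D3(BJ)/def2-SVP in the gas phase, in electronic energy, between the minima at the two ends of the path.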